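What can be trusted before any energy is on the table? Only the drawing, so start there: `CC(C)/[N:2]=[C:1](\C)[N-:7][N+:8]#[C:6]C(C)C>>CC(C)[n:2]1[c:1](C)[n:7][n:8][c:6]1C(C)C`. An isopropyl group sits on N2 and a second one on C6, the two atoms that have to meet, and a methyl group sits on C1, between N2 and N7. The reactant carries a formal negative charge on N7 and a formal positive charge on N8, and C6 is triply bonded to N8 as drawn. The product carries no formal charges. Count along the chain from N2 through C1, N7 and N8 to C6: that makes five atoms, so joining the two ends closes a five-membered ring. The one bond that forms is C6-N2.

The step drawn here, read from left to right, is a ring closure of an N-imidoyl nitrile imine to a 4H-1,2,4-triazole.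

The drawing says nothing about energy, so what still has to be known? The saddle point and the minima on both sides were optimised at B3LYP-D3(BJ)/def2-SVP in gas phase, and every other level here is a single point on those geometries. How high is the barrier to closing the ring? How far does that number depend on the level, at B3LYP-D3(BJ)/def2-TZVP and at M06-2X/6-311+G(d,p)? And what energy separates the reactant from the product at each level?

What follows is electronic energy at B3LYP-D3(BJ)/def2-SVP in the gas phase, with each barrier counted from the reactant at its lowest located minimum, wherever nothing else is named.

A sceptic asks about the differences before trusting any single value. Start with the single points that change the basis set and keep the functional. From B3LYP-D3(BJ)/def2-SVP to B3LYP-D3(BJ)/def2-TZVP//B3LYP-D3(BJ)/def2-SVP the barrier, counted from the reactant at its lowest located minimum, moves by 0.1 kcal/mol: the two values count as about the same; both barriers are in electronic energy in the gas phase. The second set of single points changes functional and basis set in one go. From B3LYP-D3(BJ)/def2-SVP to M06-2X/6-311+G(d,p)//B3LYP-D3(BJ)/def2-SVP the barrier, counted from the reactant at its lowest located minimum, moves by 0.1 kcal/mol: the two values count as about the same; both barriers are in electronic energy in the gas phase.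

Now for the heights themselves, in the same order. The barrier in electronic energy above the reactant at its lowest located minimum in the gas phase, always with the saddle point and the minima on both sides as optimised at B3LYP-D3(BJ)/def2-SVP, comes to 3.6 kcal/mol at B3LYP-D3(BJ)/def2-SVP, 3.5 kcal/mol at B3LYP-D3(BJ)/def2-TZVP and 3.5 kcal/mol at M06-2X/6-311+G(d,p).

That leaves the other end of the path: what lies between the open-chain reactant and the ring? The optimised structures give a reaction energy of -55.2 kcal/mol at B3LYP-D3(BJ)/def2-SVP in the gas phase, in electronic energy, between the reactant and the product, each at its lowest located minimum. The first set of single points brings a reaction energy of -53.1 kcal/mol at B3LYP-D3(BJ)/def2-TZVP//B3LYP-D3(BJ)/def2-SVP in the gas phase, in electronic energy, between the reactant and the product, each at its lowest located minimum. The second set brings a reaction energy of -60.1 kcal/mol at M06-2X/6-311+G(d,p)//B3LYP-D3(BJ)/def2-SVP in the gas phase, in electronic energy, between the reactant and the product, each at its lowest located minimum.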